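Bonds to make and break in `O=[c:2]1[o:4][c:8](-c2ccccc2)[n:6][n:3]1-c1ccoc1>>O=[C:2]=[O:4].c1ccc([C:8]#[N+:6][N-:3]c2ccoc2)cc1`, by label: C8-O4 and N3-C2 break, and the new bonding lies in C2-O4 and C8-N6. As drawn, from left to right, this step is a loss of carbon dioxide from a 1,3,4-oxadiazol-2(3H)-one to a nitrile imine.

Start with the reactant. It has a five-membered ring of C2, O4, C8, N6 and N3, and three of those five ring atoms are heteroatoms. C2 is the carbonyl carbon: it carries an exocyclic oxygen with no label and sits between O4 and N3. C8 sits between O4 and N6 and bears a phenyl group. N3 sits between C2 and N6 and bears a furan ring, joined through a furan carbon one atom removed from the furan oxygen. N6 has just its two ring neighbours, C8 and N3. None of the five ring atoms bears a hydrogen, and the phenyl and furan rings are drawn the same on both sides.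

The two bonds that break flank the atoms C2 and O4. Cutting them takes C2 and O4 out of the ring, with the exocyclic oxygen still on C2, and leaves C8, N6 and N3 as an open chain. One reactant gives two products, so the five-membered ring is gone. In carbon dioxide, C2-O4 rises to a double bond, and C2 bears the exocyclic oxygen as its second double-bonded partner. In the other product, C8 is triply bonded to N6 and keeps its phenyl group, N6 bears a formal positive charge, and N3 bears a formal negative charge and keeps its furan ring.

Gas phase, electronic energies, barriers from the reactant at its lowest located minimum; the geometries come from B3LYP-D3(BJ)/def2-SVP. 53.2 kcal/mol at B3LYP-D3(BJ)/def2-SVP, 60.3 kcal/mol at ωB97M-V/def2-TZVP: this step's barrier moves by +7.1 kcal/mol between the two. Eight of ten of the 54 steps of its class computed alike show a move between +5.1 kcal/mol and +6.7 kcal/mol, with a median of +5.6 kcal/mol: this step lies over the upper end of that span. In eight of ten or more of these steps the class's median, added to the barrier at B3LYP-D3(BJ)/def2-SVP, gave the barrier at ωB97M-V/def2-TZVP to within 1.1 kcal/mol: on a next step of the class computed alike allow for that much. This step's own sum, 58.8 kcal/mol, misses its barrier at ωB97M-V/def2-TZVP by 1.5 kcal/mol: more than the allowance; without the median added the miss is 7.1 kcal/mol; this step is one of the 54 steps counted.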